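Start with the groups on the reacting atoms in `C[c:9]1c(=O)o[cH:5][cH:4][cH:2]1.OC[C:7]#[CH:3]>>C[C@@:9]12C(=O)O[C@@H:5]([CH:4]=[CH:2]1)[C:7](CO)=[CH:3]2`. The step drawn here, read from left to right, is a Diels-Alder reaction of a 2-pyrone with an alkyne. In the pyrone `C[c:9]1[cH:2][cH:4][cH:5]oc1=O`, a six-membered ring with one ring oxygen, C9 carries a methyl group and stands next to the ring's carbonyl carbon, and C5 carries a hydrogen and is bonded to the ring oxygen. C2 and C4, each with one hydrogen, link C9 and C5 on the other side of the ring. In the alkyne `[CH:3]#[C:7]CO`, C7 carries a hydroxymethyl group and C3 carries a hydrogen. The product `C[C@:9]12[CH:2]=[CH:4][C@H:5](OC1=O)[C:7](CO)=[CH:3]2` is a bridged bicyclic lactone. Two bonds form: C9-C3 joins the methyl-bearing carbon to the hydrogen-bearing alkyne carbon, and C5-C7 joins the carbon on the ring oxygen to the carbon with the hydroxymethyl group. No bond breaks as drawn. C3-C7, the triple bond of the alkyne, is a double bond in the product. C9-C2 drops to a single bond, C4-C5 drops to a single bond, and C2-C4 rises to a double bond. C9 ends up bonded to four carbons, and C5 to a hydrogen, the oxygen and two carbons. Three two-atom bridges link C9 and C5: the ester group, C2-C4 and C3-C7. Reaction energies are differences between the separate, relaxed molecules of the two sides; the energies are electronic, in the gas phase; the geometries come from B3LYP-D3(BJ)/def2-SVP and stay the same at both levels. From B3LYP/def2-SVP to B3LYP-D3(BJ)/def2-SVP this step's reaction energy goes from -29.6 kcal/mol to -38.1 kcal/mol; the shift is -8.5 kcal/mol. For this class (389 counted steps), the shift has its median at -9.0 kcal/mol; -10.6 kcal/mol to -7.8 kcal/mol holds eight of ten; among those counted, this step lies inside that span. For a further step in this class, the reaction energy at B3LYP-D3(BJ)/def2-SVP is estimated as the one at B3LYP/def2-SVP less 9.0 kcal/mol, with a margin of 1.6 kcal/mol, that span's farthest reach from its median; the margin is on the shift between the two levels alone, not on how accurate either level is. Worked on this step, -29.6 kcal/mol less 9.0 kcal/mol makes -38.6 kcal/mol, where B3LYP-D3(BJ)/def2-SVP gives -38.1 kcal/mol; the difference, 0.5 kcal/mol, is inside the margin.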